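The alkene `C[C:6](C=O)=[CH2:2]` carries a methyl group and a formyl group on C6, and its other alkene carbon, C2, is a methylene end; the diazo compound `[CH2:8]=[N+:4]=[N-:9]` has its methylene carbon C8 bonded to N4, with N9 at the terminal position. The product side is the single ring `C[C@@:6]1(C=O)[CH2:8][N:4]=[N:9][CH2:2]1`. The step drawn here, read from left to right, is a 1,3-dipolar cycloaddition of a diazo compound to an alkene. C8-C6 forms, joining the methylene carbon of the diazo compound to the alkene carbon that bears the methyl and formyl groups, and N9-C2 forms, joining the terminal nitrogen to the methylene end of the alkene. Neither atom pair comes apart: C6-C2 drops to a single bond, and C8-N4 drops to a single bond. The ring has five members, C6, C8, N4, N9 and C2, with a double bond between the two nitrogens. The positive charge drawn on N4 and the negative charge drawn on N9 are absent from the product. In the product C6 has four carbon neighbours: the methyl carbon, the formyl carbon, C8 and C2. The energies are electronic, in the gas phase; one set of geometries, optimised at B3LYP-D3(BJ)/def2-SVP, serves both levels; a reaction energy is the difference between the separate, relaxed molecules of the two sides. At B3LYP-D3(BJ)/def2-SVP this step's reaction energy is -28.8 kcal/mol; at B3LYP-D3(BJ)/def2-TZVP it is -24.9 kcal/mol; the shift is +3.9 kcal/mol. Over 719 counted steps of this class, the shift has a median of +4.7 kcal/mol, eight of ten from +3.8 kcal/mol to +6.3 kcal/mol; among those counted, this step lies inside that span. For a further step in this class, its reaction energy at B3LYP-D3(BJ)/def2-SVP plus 4.7 kcal/mol stands for the one at B3LYP-D3(BJ)/def2-TZVP; the margin is 1.6 kcal/mol, that span's farthest reach from its median; it is the shift's spread that the margin measures: how near either level comes to the true value is another matter. Applied to this step, the rule turns -28.8 kcal/mol into -24.1 kcal/mol (plus 4.7 kcal/mol); at B3LYP-D3(BJ)/def2-TZVP the calculation gives -24.9 kcal/mol, a gap of 0.8 kcal/mol, inside the margin. With the geometries unchanged, a better level, ωB97M-V/def2-TZVP, gives this step a reaction energy of -34.7 kcal/mol.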